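The bonds to be made and broken are read from the labelled reaction `CC(=O)[N-:7]/[N+:3](C)=[N:8]/C.C=CC[CH:4]=[CH2:1]>>C=CC[C@@H:4]1[N:7](C(C)=O)[N:3](C)[N:8](C)[CH2:1]1`. As drawn, from left to right, this step is a 1,3-dipolar cycloaddition of an azimine to an alkene. The azimine `CC(=O)[N-:7]/[N+:3](C)=[N:8]/C` is an open chain of three nitrogens, N7, N3 and N8, with a formal negative charge on N7 and a formal positive charge on N3. N3 and N8 share a double bond. An acetyl group sits on N7, and N3 and N8 each carry a methyl group. Its partner is the alkene `C=CC[CH:4]=[CH2:1]`, penta-1,4-diene. There C1 is a methylene end, doubly bonded to C4, and C4 carries one hydrogen and an allyl group. N8-C1 forms, joining the methyl-bearing nitrogen to the methylene end. N7-C4 forms, joining the acetyl-bearing nitrogen to the allyl-bearing carbon. N8-N3 drops to a single bond, and C1-C4 drops to a single bond. The product `C=CC[C@@H:4]1[N:7](C(C)=O)[N:3](C)[N:8](C)[CH2:1]1` is a neutral molecule built on a saturated five-membered ring of three nitrogens and two carbons. The formal charges of the azimine are gone from it, and C4 is a stereocentre as drawn. One set of geometries, optimised at B3LYP-D3(BJ)/def2-SVP, serves both levels; by reaction energy is meant the difference between the separate, relaxed molecules of the two sides; all energies are electronic energies in the gas phase. The reaction energy of this step is -41.5 kcal/mol at B3LYP/def2-SVP, -52.1 kcal/mol at B3LYP-D3(BJ)/def2-SVP, a shift of -10.6 kcal/mol. Within the class, over 232 counted steps, shifts run from -10.9 kcal/mol to -7.8 kcal/mol in eight cases of ten, with a median of -9.4 kcal/mol; this step is among those counted and lies inside that span. For a further step in this class, take 9.4 kcal/mol off its reaction energy at B3LYP/def2-SVP to estimate the one at B3LYP-D3(BJ)/def2-SVP, with a margin of 1.6 kcal/mol, as far as that span reaches from the median; the margin tells how well the one level can stand in for the other in this class, not how accurate either is. For this step the rule yields -41.5 kcal/mol less 9.4 kcal/mol, that is -50.9 kcal/mol, against -52.1 kcal/mol at B3LYP-D3(BJ)/def2-SVP; the two values lie 1.2 kcal/mol apart, inside the margin.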